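Which bonds have to be made and broken in `N#CC[C:5]#[N+:4][S-:2].C[CH:1]=[O:7]>>C[C@H:1]1[S:2][N:4]=[C:5](CC#N)[O:7]1`? The step drawn here, read from left to right, is a 1,3-dipolar cycloaddition of a nitrile sulfide to a carbonyl group. Take the left side, where you have two molecules. The nitrile sulfide is a chain of S2, N4 and C5, with a positive formal charge on N4 and a negative one on S2, and C5 carries a cyanomethyl group. Its partner is acetaldehyde, whose carbonyl carbon C1 bears a methyl group and a hydrogen and is double-bonded to O7. Which bonds are new, then? You make two, C5-O7 and S2-C1. And what is gone? No bond is lost outright: O7-C1 drops to a single bond, and C5-N4, drawn triple on the left, is drawn double on the right. What do you have in the product? One neutral molecule, a five-membered ring of C1, S2, N4, C5 and O7, with C1 a stereocentre drawn in one configuration. Only the level of the energy changes: the geometries are those of B3LYP-D3(BJ)/def2-SVP; a reaction energy is the difference between the separate, relaxed molecules of the two sides; the comparison is of electronic energies in the gas phase. For this step the calculation gives a reaction energy of -33.7 kcal/mol at B3LYP/def2-SVP and of -39.6 kcal/mol at B3LYP-D3(BJ)/def2-SVP; the shift is -5.9 kcal/mol. Over 63 counted steps of this class, the shift has its median at -7.3 kcal/mol; -9.4 kcal/mol to -5.6 kcal/mol holds eight of ten; this step is among those counted and lies inside that span. For a further step in this class, the reaction energy at B3LYP-D3(BJ)/def2-SVP is estimated as the one at B3LYP/def2-SVP less 7.3 kcal/mol, allowing 2.1 kcal/mol, as far as that span reaches from the median; it is the shift's spread that the margin measures: how near either level comes to the true value is another matter. On this step: -33.7 kcal/mol less 7.3 kcal/mol gives -41.0 kcal/mol, against -39.6 kcal/mol at B3LYP-D3(BJ)/def2-SVP; 1.4 kcal/mol apart, inside the margin. This step's reaction energy is better taken from ωB97M-V/def2-TZVP, which on the same geometries gives -47.5 kcal/mol.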